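Let us start with what is drawn on the board. The first molecule, `O=[C:6]=[CH:1]F`, is a cumulated chain: an oxygen doubly bonded to C6, and C6 doubly bonded to C1. C1 bears a fluorine and a hydrogen. The second molecule, `C1C[CH:9]=[CH:2]O1`, is a five-membered ring holding one oxygen and one double bond, C2-C9. C2 sits directly next to the ring oxygen, while C9 is joined to a methylene group of the ring.

Now we look at the product, `O=[C:6]1[C@H:1](F)[C@H:9]2CCO[C@@H:2]12`. C1-C9 forms and C6-C2 forms. C1-C6 drops to a single bond, and C2-C9 drops to a single bond. C6 keeps its carbonyl oxygen. So a four-membered ring of carbons closes, fused to the five-membered ring along the old double bond, with the carbonyl carbon joined to the carbon next to the ring oxygen, and the carbon with the fluorine joined to the other end.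

What do we want to know? How high is the saddle point above the two separate molecules? And how does that number depend on the level at which we evaluate it?

We need a convention for our energies: the level is B3LYP-D3(BJ)/def2-SVP in the gas phase and the energies are given in electronic energy, unless something else is named; a barrier is counted from the separated molecules.

For the height of the saddle point we write down that with the saddle point and the minima on both sides kept as optimised at B3LYP-D3(BJ)/def2-SVP, the barrier in electronic energy above the separated molecules in the gas phase comes to 10.8 kcal/mol at B3LYP-D3(BJ)/def2-SVP, 14.6 kcal/mol at B3LYP/6-31G(d), 15.6 kcal/mol at M06-2X/def2-TZVP and 13.6 kcal/mol at ωB97X-D/def2-SVP.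

The reaction energies get their own corner of the board. The geometry's own level yields a -36.3 kcal/mol reaction energy in electronic energy between the separate, relaxed molecules of the two sides at B3LYP-D3(BJ)/def2-SVP in the gas phase. Next to it we put a -32.9 kcal/mol reaction energy in electronic energy between the separate, relaxed molecules of the two sides at B3LYP/6-31G(d)//B3LYP-D3(BJ)/def2-SVP in the gas phase. Then comes a -34.9 kcal/mol reaction energy in electronic energy between the separate, relaxed molecules of the two sides at M06-2X/def2-TZVP//B3LYP-D3(BJ)/def2-SVP in the gas phase. The fourth entry is a -42.4 kcal/mol reaction energy in electronic energy between the separate, relaxed molecules of the two sides at ωB97X-D/def2-SVP//B3LYP-D3(BJ)/def2-SVP in the gas phase.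

Now the shifts of the barrier, taking the levels in the same order. Set against B3LYP-D3(BJ)/def2-SVP, B3LYP/6-31G(d)//B3LYP-D3(BJ)/def2-SVP raises the barrier, counted from the separated molecules, by 3.8 kcal/mol, both in electronic energy in the gas phase. Set against B3LYP-D3(BJ)/def2-SVP, M06-2X/def2-TZVP//B3LYP-D3(BJ)/def2-SVP raises the barrier, counted from the separated molecules, by 4.8 kcal/mol, both in electronic energy in the gas phase. Set against B3LYP-D3(BJ)/def2-SVP, ωB97X-D/def2-SVP//B3LYP-D3(BJ)/def2-SVP raises the barrier, counted from the separated molecules, by 2.8 kcal/mol, both in electronic energy in the gas phase.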